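`C[C:8](=O)[O:4]/[C:1](C)=[CH:9]\[C:3](C(F)F)=[O:7]>>C[C:8](=O)[O:7]/[C:3](C(F)F)=[CH:9]\[C:1](C)=[O:4]`

`C[C:8](=O)[O:4]/[C:1](C)=[CH:9]\[C:3](c1ccoc1)=[O:7]>>C[C:8](=O)[O:7]/[C:3](c1ccoc1)=[CH:9]\[C:1](C)=[O:4]`

The pair shown is made of two reactions of a single class: each time, from left to right as drawn, a 1,5-shift of an acyl group between the two oxygens of an enol ester of a 1,3-dicarbonyl compound.

The single change between the two reactions is the group on C3: a difluoromethyl group in the difluoromethyl member, a 3-furyl ring in the 3-furyl member. On the left-hand side of each stands an enol ester: the acetyl carbon C8 is bonded to O4, O4 sits on the enol carbon C1, and C3 is a ketone carbon bearing O7. On the right-hand side the ester and ketone ends have changed places: the acetyl carbon C8 is bonded to O7, C3 is now the enol carbon, and C1 is the carbon of a methyl ketone. In both members O7-C8 forms and O4-C8 breaks. C3-C9 rises to a double bond and C1-O4 rises to a double bond, while O7-C3 drops to a single bond and C9-C1 drops to a single bond. The changed group is bonded directly to C3 on both sides, on an atom whose bonds change: a ketone carbon on the left, an enol carbon on the right. O7 and C9 are its neighbours across C3, and C1 and O4 lie further off, beyond C9.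

Two reaction energies within 1.0 kcal/mol of each other are too close to call; otherwise the more negative one is named as the lower; neither the level nor the medium changes: each number is a reaction energy at B3LYP-D3(BJ)/def2-SVP in the gas phase; both reaction energies are defined alike: the difference between the reactant and the product, each at its lowest located minimum, with the left-hand side subtracted; the same structures, optimised at B3LYP-D3(BJ)/def2-SVP, are used for both kinds of energy, and the harmonic frequencies come from that level; in the free energies the temperature is 298.15 K and each molecule is an ideal gas at 1 atm.

The reaction energies in electronic energy are 0.6 kcal/mol (the difluoromethyl member) and 0.0 kcal/mol (the 3-furyl member); the two differ by 0.6 kcal/mol: too close to call.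

Taken in free energy, the reaction energy is 0.8 kcal/mol in the difluoromethyl member's case and -0.3 kcal/mol in the 3-furyl member's; the difference comes to 1.1 kcal/mol, and the lower value belongs to the 3-furyl member.

On paper, the 3-furyl member's reaction forwards and the difluoromethyl member's backwards add up to an exchange, whose energy is the 3-furyl member's reaction energy less the difluoromethyl member's.

The shifts from electronic energy to free energy are +0.2 kcal/mol (the difluoromethyl member) and -0.3 kcal/mol (the 3-furyl member); the difference reads -0.6 kcal/mol in electronic energy and -1.1 kcal/mol in free energy and so changes by 0.5 kcal/mol.

For this class the count runs over 294 pairs, which draw on 224 reactions: a pair's difference changes by a median of 0.4 kcal/mol, against 0.4 kcal/mol for a reaction energy alone, both as sizes; in eight pairs out of ten the change is 0.8 kcal/mol or less; ranking is possible in electronic energy for 76 pairs: in free energy the ranking comes out the same in 54, opposite in none, too close to call in 22; the pairs counted for the class include this pair.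

If a further pair from the class is to be judged, the difference in electronic energy is kept as the estimate in free energy, with 0.8 kcal/mol either way covering eight cases out of ten; the ranking is kept in 54 of 76 ranked pairs; here the difference is no steadier than a single reaction energy, whose median shift is 0.4 kcal/mol against 0.4 kcal/mol; the counts compare one setting with the other and give no verdict on the harmonic treatment.

In this pair the difference changes by 0.5 kcal/mol, within the rule's 0.8 kcal/mol; in electronic energy no lower member can be named, while in free energy the 3-furyl member lies lower.

How often such an estimate holds was counted on some computed cases of the class; for further cases it may hold less often.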